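Which bonds have to be made and broken in `C=CC[C@@H]1C[C@@H:3]2[C:7](C(=O)OC)=[CH:8][C@H:4]1[C:1](=O)[O:9]2>>C=CC[C@@H]1C[CH:3]=[C:7](C(=O)OC)[CH:8]=[CH:4]1.O=[C:1]=[O:9]`? The step drawn here, read from left to right, is a retro-Diels-Alder loss of carbon dioxide from the bicyclic adduct of a 2-pyrone and an alkene.

Two bonds break, C4-C1 and C3-O9, and no new link appears between atoms that are unbonded in the reactant. What has to be made is a set of double bonds along links already drawn. C4-C8 rises to a double bond, C7-C3 rises to a double bond, and C8-C7 drops to a single bond. In the departing fragment, O9-C1 rises to a double bond.

How are these atoms arranged in the reactant? C3 and C4 are the two bridgeheads of the bicyclic frame, and three bridges of two atoms each join them. One bridge is C7 and C8, linked by the drawn double bond. Another is O9 and C1. The third is an unlabelled methylene and an unlabelled methine. C3 carries one hydrogen, O9, C7 and the methylene. C4 carries one hydrogen, C1, C8 and the methine.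

What do the reacting atoms bear beyond the frame? C7 bears the methyl ester group, attached through its carbonyl carbon, and C8 bears one hydrogen. The ester group therefore stands on the alkene carbon bonded directly to the bridgehead C3. C1 bears a carbonyl oxygen in addition to O9. The methine next to C4 bears the allyl group, whose terminal double bond is drawn alike on both sides. The methylene next to C3 bears hydrogens alone.

What remains once the bridge of O9 and C1 has gone? The larger product is `C=CC[C@H]1[CH:4]=[CH:8][C:7](C(=O)OC)=[CH:3]C1`, a six-membered carbon ring with two double bonds, one between C3 and C7 and one between C8 and C4. The ester group stays on C7, now between those two double bonds, and the allyl group stays on its ring carbon next to C4. The methylene and the methine are the two ring members outside the double bonds. The other product, `O=[C:1]=[O:9]`, holds C1, O9 and the carbonyl oxygen.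

How far have the two breaking bonds come at the saddle point of this step?

Counted from the minimum at the reactant end of the path, the energies are electronic, at B3LYP-D3(BJ)/def2-SVP in the gas phase; how far a bond has come is measured by the share made of its change in Wiberg bond order from end to end of the path. 31.2 kcal/mol is the barrier, -8.5 kcal/mol the reaction energy. At the saddle point C4-C1 measures 1.82 Å (bond order 0.55) and C3-O9 measures 2.15 Å (bond order 0.28). There the two breaking bonds have come 55% of their way on the mean; in its class, 246 steps computed alike, the median is 54% and eight of ten lie between 53% and 55%: this step lies at the upper edge of that span, within a point of its end. Halved at the median of their reaction energies, -9.5 kcal/mol, these steps show a median of 54% at the saddle points of the more downhill half and of 54% in the other half: within a point of each other: in this class the two halves do not part; this step is of the less downhill half. Its class beside two others computed alike, in the order of their median reaction energies; each gives that median and the median of how far the bonds have come at the saddle points: 127 steps of the kind a 1,2-shift of hydrogen in a singlet carbene: -55.2 kcal/mol, 48%; this step's own class, 246 steps: -9.5 kcal/mol, 54%; 59 steps of the kind a loss of dinitrogen from a diazirine to a carbene: +3.0 kcal/mol, 39%. Of every 100 steps of this step's class 0 have the bond in C4-C1's place further along at the saddle point, 100 the one in C3-O9's place, and in 0 the two are level or no call can be made; in this step C3-O9 is the further along. A next step of this step's class has one point to allow for around the class's median: eight of ten or more of its steps keep within that. At the more reliable ωB97M-V/def2-TZVP the median reaction energy for the loss of dinitrogen from a diazirine to a carbene would be about -2 kcal/mol in place of +3.0 kcal/mol, so over half of the steps counted for it are downhill, not uphill.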